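`C/[N:5]=[C:6](/C)[C:7](C)=[C:8](N)N`

The forecaster thought of the open chain linking N5 to C8 as soon as the structures were in view. The step as drawn is `C/[N:5]=[C:6](/C)[C:7](C)=[C:8](N)N>>C[N:5]1[C:8](N)(N)[C:7](C)=[C:6]1C`. In the open chain N5 is double-bonded to C6, C6 is single-bonded to C7, and C7 is double-bonded to C8. N5, C6 and C7 each carry a methyl group, and C8 carries two amino groups. On the right of the arrow N5 and C8 are joined, so a four-membered ring closes with N5, C6, C7 and C8 as its atoms. C8 now has four single bonds: to N5, to C7 and to the two amino nitrogens. C8-N5 forms in this step. C8-C7 drops to a single bond, C6-N5 drops to a single bond, and C6-C7 rises to a double bond.

The forecaster judged the step a four-electron electrocyclic ring closure. It reasoned that the closure must be conrotatory. The forecaster pictured the termini twisting so that the lobes on N5 and C8 would overlap along the forming bond. It reasoned that the step should be uphill because a small ring replaces an open conjugated chain. The forecaster concluded that the forward barrier should be roughly the reverse ring-opening barrier plus the energy of reaction. The forecaster argued that the two amino groups would push electron density into C8, a premise that is probably mistaken, since such donors enrich the far alkene carbon, C7, and leave C8 electron-poor. On that premise it expected some repulsion between C8 and the lone pair of N5, and it thought this should not lower the barrier much. The forecaster expected the same groups to help the new centre at C8 and to soften the energy penalty somewhat. It expected the methyl groups on N5, C6 and C7 to raise the cost of closure slightly. The forecaster reasoned that an uphill step building a small ring should have a transition state resembling the product. It pictured the termini already rotated substantially. It expected the forming bond to be shorter than in an all-carbon closure because nitrogen is smaller. The forecaster judged the position late.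

What the calculation adds is a value for each of these points, taken in turn. In the computed picture the path has a single stage, and the structure at its summit has a single imaginary frequency of 347i cm-1. Energies are given in electronic energy at ωB97M-V/def2-TZVP//B3LYP-D3(BJ)/def2-SVP in the gas phase, unless something else is named, and a barrier is counted from the minimum at the reactant end of the path. For the closure as drawn, the calculation finds a reaction energy of 16.3 kcal/mol in electronic energy between the minima at the two ends of the path at ωB97M-V/def2-TZVP//B3LYP-D3(BJ)/def2-SVP in the gas phase. The height of the climb is the next question. On the geometries optimised at B3LYP-D3(BJ)/def2-SVP, the saddle point's and those of the minima on both sides, the barrier in electronic energy above the minimum at the reactant end of the path in the gas phase comes to 43.1 kcal/mol at B3LYP-D3(BJ)/def2-SVP, 48.1 kcal/mol at M06-2X/def2-TZVP and 45.6 kcal/mol at ωB97M-V/def2-TZVP. The blind forecast of 36.0 kcal/mol for the barrier in electronic energy above the minimum at the reactant end of the path at ωB97M-V/def2-TZVP//B3LYP-D3(BJ)/def2-SVP in the gas phase was 9.6 kcal/mol too low.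

Next comes the new bond between N5 and C8. The optimised geometry has C8-N5 measuring 2.33 Å at the transition state. The forecast of 2.05 Å for C8-N5 was 0.28 Å too short. The path ends with C8-N5 measuring 1.57 Å at the product end of the path.

For the electrons, the charges are IAO charges and the bond orders are of Wiberg's kind, in the IAO basis, at B3LYP-D3(BJ)/def2-SVP. The two atoms that become bonded can be followed one at a time. C8 shows a charge of 0.23 e on C8 at the reactant end of the path and a charge of 0.31 e on C8 at the transition state. N5 shows a charge of -0.32 e on N5 at the reactant end of the path and a charge of -0.49 e on N5 at the transition state.

Bond orders at the top of the climb speak to how far each of the four changing bonds has come. The new bond has a C8-N5 bond order of 0.28, and C8-N5 has covered 31% of the way to its product bond order. The other three changing bonds show a C8-C7 bond order of 1.07, a C6-N5 bond order of 1.27 and a C6-C7 bond order of 1.57. The blind forecast that the transition state would be late does not hold: this is an early transition state.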